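Two bonds have to break and none has to form in `COC(=O)[C:6]1=[CH:2][C@@H:4]2[C@@](C)(Br)C[C@H:5]1[O:9][C:3]2=O>>COC(=O)[C:6]1=[CH:5]C[C@](C)(Br)[CH:4]=[CH:2]1.O=[C:3]=[O:9]`: C4-C3 and C5-O9. The reactant is a methyl ester and a lactone in one molecule, built on a six-membered carbon ring with one double bond. Going round that ring: C6, doubly bonded to C2, then C4, then a carbon bearing a methyl group and a bromine atom, then a methylene carbon, then C5, which is bonded to C6. The lactone link runs from C4 to C5: C4 carries the carbonyl carbon C3, C3 is joined to O9, and O9 is bonded to C5. C2, C4 and C5 each carry one hydrogen. The ester group stands on C6. The carbon with the methyl group and the bromine atom lies next to C4, and the methylene carbon lies next to C5. With both bonds gone, C3 and O9 leave as one molecule of carbon dioxide, in which O9-C3 rises to a double bond beside the carbonyl oxygen on C3. In the ring, C4-C2 rises to a double bond, C6-C5 rises to a double bond, and C2-C6 drops to a single bond. The new ring has two double bonds, joined through C2-C6.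

30 reactions that we have computed ourselves make up a card (a summary in numbers, counted over reactions of one class) of this reaction's class: each is, as drawn, a retro-Diels-Alder loss of carbon dioxide from the bicyclic adduct of a 2-pyrone and an alkene; without exception they start from the adduct of 2-pyrone or methyl 2-pyrone-5-carboxylate and a 1,1-disubstituted alkene. The level is ωB97M-V/def2-TZVP//B3LYP-D3(BJ)/def2-SVP in the gas phase, the energies are electronic, and a barrier counts from the minimum at the reactant end of the path. On the card the middle eight tenths of the barriers run from 35.9 kcal/mol to 39.7 kcal/mol, around a median of 38.0 kcal/mol. The card's test on itself: each member is left out in turn and given the median of the others; the mean absolute error is 1.2 kcal/mol, and 80% of the estimates lie within two kcal/mol. For this reaction the estimate, the median of the other members, is 37.9 kcal/mol. This reaction's calculated barrier is 38.3 kcal/mol. That lies inside the span of the card's middle eight tenths. At 0.4 kcal/mol too low, the estimate's miss is smaller than the card's mean error of 1.2 kcal/mol. At the saddle point, for C4-C3 eight of ten of the card's reactions have 1.77 Å to 1.84 Å, the card estimates 1.81 Å, and the calculation gives 1.84 Å; for C5-O9 eight of ten of the card's reactions have 2.11 Å to 2.23 Å, the card estimates 2.16 Å, and the calculation gives 2.11 Å.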